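The ring of atoms in which the bonds change can be read from the labels of `[CH2:3]=[NH+:1][CH2-:8].CC(C)(C)O[C:9](C)=[CH2:4]>>CC(C)(C)O[C@@:9]1(C)[CH2:8][NH:1][CH2:3][CH2:4]1`. The step drawn here, read from left to right, is a 1,3-dipolar cycloaddition of an azomethine ylide to an alkene. At the saddle point that ring has five atoms, C3, N1 and C8 from the ylide and C4 and C9 from the alkene, and the transition state is endo, with the methyl group as the reference group. The ylide is a chain of carbon, nitrogen and carbon. C3 is a methylene end double-bonded to N1, N1 carries one hydrogen and a formal positive charge, and C8 is a methylene end singly bonded to N1 with a formal negative charge. The alkene has a methylene end, C4, double-bonded to C9, and C9 carries a methyl group and, through oxygen, a tert-butyl group. Two bonds form: C3-C4 and C8-C9. C3-N1 drops to a single bond, and C4-C9 drops to a single bond. The product is a saturated five-membered ring with no formal charges: N1 is a neutral amine nitrogen bearing one hydrogen, and C9 is a stereocentre bearing the methyl and tert-butoxy groups. B3LYP-D3(BJ)/def2-SVP, gas phase, for energies, geometries and harmonic frequencies alike; in this class two molecules meet at the saddle point, and both barriers count from the separated molecules. To the electronic barrier is added the change in zero-point energy, the energy that a molecule's vibrations keep even at absolute zero. On this step a correction of +1.8 kcal/mol links the electronic barrier, 3.5 kcal/mol, to the barrier with zero-point energy, 5.3 kcal/mol. 170 of this class's steps give a median correction of +1.5 kcal/mol; their middle four fifths span +1.1 kcal/mol to +1.9 kcal/mol; the step told here lies inside that range. With 1.5 kcal/mol added, the electronic barrier met the barrier with zero-point energy within 0.4 kcal/mol in at least four of five counted steps; the same serves for a further step of the class. The rule's answer for this step is 5.0 kcal/mol, the calculated barrier 5.3 kcal/mol; they part by 0.3 kcal/mol: inside the margin.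

How often such an estimate holds was counted on some computed cases of the class; for further cases it may hold less often.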